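`CS[C:9](=[S:6])[O:7][C@H:8]1CCC[CH2:5]1`

As drawn, both reactants carry the same methyl dithiocarbonate unit, and O7 is the atom at which they differ. In `CS[C:9](=[S:6])[O:7][C@H:8]1CCC[CH2:5]1` O7 is bonded to a ring carbon, C8, which has two carbon neighbours inside a five-membered ring. In `CS[C:9](=[S:6])[O:7][CH2:8][CH2:5]C(C)(C)C` C8 is a methylene group, and its neighbour C5 bears a tert-butyl group. The change sits on C8 and C5, atoms that themselves give up bonds. In each case H5-S6 forms, H5-C5 and C8-O7 break, and the reacting atoms make up a ring of six atoms at the transition state.

The forecaster reasoned that positive character would build on C8 as the carbon-oxygen bond gives way. It reasoned that two alkyl groups on C8 should stabilise this charge better than one. The forecaster thought that the five-membered ring would offer H5 to the sulfur at no twisting penalty, and that the tert-butyl group would get in the way of the thiocarbonyl arm. The forecaster also expected the alkene within the ring to lend the emerging double bond more support than a monosubstituted alkene would. The cyclopentyl member was therefore expected to eliminate more easily.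

For what comes next, energies are given in electronic energy at ωB97M-V/def2-TZVP//B3LYP-D3(BJ)/def2-SVP in the gas phase, unless something else is named, and a barrier is counted from the reactant at its lowest located minimum. On the order of the two members, the blind forecast that the cyclopentyl member would have the lower barrier holds: the barrier in electronic energy above the reactant at its lowest located minimum at ωB97M-V/def2-TZVP//B3LYP-D3(BJ)/def2-SVP in the gas phase for the 3,3-dimethylbutyl member, 45.3 kcal/mol, is higher than that for the cyclopentyl member, 34.9 kcal/mol. In size, the barrier in electronic energy above the reactant at its lowest located minimum at ωB97M-V/def2-TZVP//B3LYP-D3(BJ)/def2-SVP in the gas phase of the 3,3-dimethylbutyl member lies 10.4 kcal/mol above that of the cyclopentyl member. The blind forecast of 3.0 kcal/mol for the gap by which the cyclopentyl member would lie below the other, both barriers taken in electronic energy above the reactant at its lowest located minimum at ωB97M-V/def2-TZVP//B3LYP-D3(BJ)/def2-SVP in the gas phase, came out 7.4 kcal/mol too small.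

The varied group is attached through C8-O7, and this bond is the one to examine at each saddle point. Here the bond orders are of Wiberg's kind, in the IAO basis, at B3LYP-D3(BJ)/def2-SVP. In the ring compound, C8-O7 is further along than H5-S6 at the transition state of the cyclopentyl member, and at the transition state of the cyclopentyl member, H5-C5 is less advanced than C8-O7. The open chain gives the corresponding finding: C8-O7 is further along than H5-S6 at the transition state of the 3,3-dimethylbutyl member, and at the transition state of the 3,3-dimethylbutyl member, C8-O7 is further along than H5-C5. In terms of bond order, C8-O7 stands at 73% of its change in bond order at the transition state of the cyclopentyl member, while C8-O7 stands at 68% of its change in bond order at the transition state of the 3,3-dimethylbutyl member. For the hydrogen transfer, the two members are about the same in the H5-S6 distance, the H5-C5 distance, the share of its change in bond order that H5-S6 has made and the share of its change in bond order that H5-C5 has made, all at the transition state. Along the path as a whole, the transition state is central in both members. Where the step ends, the reaction energy in electronic energy between the separate, relaxed molecules of the two sides at ωB97M-V/def2-TZVP//B3LYP-D3(BJ)/def2-SVP in the gas phase for the 3,3-dimethylbutyl member, 13.3 kcal/mol, is higher than that for the cyclopentyl member, 10.2 kcal/mol. With the geometry's own method, the barrier in electronic energy above the reactant at its lowest located minimum at B3LYP-D3(BJ)/def2-SVP in the gas phase for the 3,3-dimethylbutyl member, 39.9 kcal/mol, is higher than that for the cyclopentyl member, 29.6 kcal/mol. The optimised structures leave one length to set side by side: C8-O7 at the transition state of the cyclopentyl member, 2.17 Å, is longer than that bond at the transition state of the 3,3-dimethylbutyl member, 2.10 Å. How does that distance go with the barrier in this pair? In this pair the lower barrier in electronic energy above the reactant at its lowest located minimum at ωB97M-V/def2-TZVP//B3LYP-D3(BJ)/def2-SVP in the gas phase goes with the longer C8-O7 distance at the transition state.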